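`c1ccc([C:6]2([C:8](=[O:7])[N-:4][Br:2])CC2)cc1`

A: Three bonds have to change: C6-N4 forms, C6-C8 breaks and N4-Br2 breaks. The phenyl member draws the whole change in one line: `c1ccc([C:6]2([C:8](=[O:7])[N-:4][Br:2])CC2)cc1>>c1ccc([C:6]2([N:4]=[C:8]=[O:7])CC2)cc1.[Br-:2]`.

B: Read it atom by atom for me. What stands where at the start?

A: The reactant is `[O:7]=[C:8]([N-:4][Br:2])[C:6]1(c2ccccc2)CC1`. C6 carries C8, and C8 carries O7 and N4. N4 bears the bromine, Br2, and the negative charge as drawn.

B: And at the other end?

A: N4 sits on C6, C8 has lost its link to C6, and C8-N4 rises to a double bond. The products are `O=C=NC1(c2ccccc2)CC1` and `[Br-]`. The negative charge has gone with the bromide.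

B: So one group moves from carbon to nitrogen and the bromine departs. What differs from member to member?

A: One position alone: the group on C6. That group is bonded directly to the atom that gives up C8 and takes up N4. The drawn ring with three carbon atoms is the same in all six reactants, and it stays closed in the drawn products.

B: How do the six groups sort as drawn?

A: Into two kinds. Five members have a phenyl ring on C6: the phenyl member itself, then 4-methylphenyl, 4-chlorophenyl, 4-cyanophenyl and 4-nitrophenyl. In those last four, the added group stands at the ring position opposite the bond to C6, as in `[O:7]=[C:8]([N-:4][Br:2])[C:6]1(c2ccc([N+](=O)[O-])cc2)CC1`. The sixth member is tert-butyl, `CC(C)(C)[C:6]1([C:8](=O)[N-:4][Br:2])CC1`, where C6 carries a saturated carbon with three methyl groups.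

B: Two open questions, then. How high is the barrier for each member? And does the saturated group stand apart from the five phenyl rings?

A: We need the convention for the energies: unless something else is named, an energy here is an electronic energy at ωB97M-V/def2-TZVP on geometries from B3LYP-D3(BJ)/ma-def2-SVP (with p functions on hydrogen) in a conductor-like polarizable continuum model of water and a barrier is counted from the minimum at the reactant end of the path; the geometries were optimised in that medium too. Across the six reactants, in rising order of the barrier in electronic energy above the minimum at the reactant end of the path at ωB97M-V/def2-TZVP//B3LYP-D3(BJ)/ma-def2-SVP (with p functions on hydrogen) in a conductor-like polarizable continuum model of water: the tert-butyl member, 16.4 kcal/mol; the 4-methylphenyl member, 17.7 kcal/mol, and the phenyl member, 17.8 kcal/mol, and the 4-chlorophenyl member, 18.1 kcal/mol, and the 4-cyanophenyl member, 18.7 kcal/mol, and the 4-nitrophenyl member, 18.7 kcal/mol, about the same.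

B: How wide is the spread?

A: The six members cover a range of 2.3 kcal/mol between the lowest and the highest value of the barrier in electronic energy above the minimum at the reactant end of the path at ωB97M-V/def2-TZVP//B3LYP-D3(BJ)/ma-def2-SVP (with p functions on hydrogen) in a conductor-like polarizable continuum model of water in the series.

B: Which other quantity changes from member to member along with the barrier? Take the reaction energy to begin with.

A: In rising order of the reaction energy in electronic energy between the minima at the two ends of the path at ωB97M-V/def2-TZVP//B3LYP-D3(BJ)/ma-def2-SVP (with p functions on hydrogen) in a conductor-like polarizable continuum model of water: the tert-butyl member, -43.4 kcal/mol; the 4-methylphenyl member, -39.9 kcal/mol, and the 4-nitrophenyl member, -39.7 kcal/mol, and the 4-cyanophenyl member, -39.6 kcal/mol, and the 4-chlorophenyl member, -39.5 kcal/mol, and the phenyl member, -38.9 kcal/mol, about the same.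

B: Now the saddle point itself. Where does it stand on the path, and how far have the bonds come there?

A: Progress is counted on bond orders: bond orders are Wiberg bond orders in the IAO basis, at B3LYP-D3(BJ)/ma-def2-SVP (with p functions on hydrogen). The transition state is central in all six members. On average the three forming and breaking bonds stand at 41% of their change in bond order at the transition state of the tert-butyl member. Beside that, on average the three forming and breaking bonds stand at 42% of their change in bond order at the transition state of the phenyl member, and on average the three forming and breaking bonds stand at 43% of their change in bond order at the transition state of the 4-nitrophenyl member.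

B: How evenly do the bonds change across the series?

A: The calculation finds a synchronicity of 0.72 at the transition state of the tert-butyl member, next to a synchronicity of 0.73 at the transition state of the phenyl member and a synchronicity of 0.74 at the transition state of the 4-nitrophenyl member. The remaining three members come in with a synchronicity of 0.72 at the transition state of the 4-methylphenyl member, a synchronicity of 0.73 at the transition state of the 4-chlorophenyl member and a synchronicity of 0.74 at the transition state of the 4-cyanophenyl member.

B: What about the distances among the three reacting bonds? Does the group on C6 show up in them?

A: The optimised structures have lengths of 2.04 Å for C6-N4 and 1.67 Å for C6-C8 and 2.56 Å for N4-Br2 at the transition state of the tert-butyl member. Set beside these are lengths of 2.05 Å for C6-N4 and 1.69 Å for C6-C8 and 2.57 Å for N4-Br2 at the transition state of the phenyl member, and lengths of 2.03 Å for C6-N4 and 1.70 Å for C6-C8 and 2.56 Å for N4-Br2 at the transition state of the 4-nitrophenyl member. The other three carry lengths of 2.05 Å for C6-N4 and 1.69 Å for C6-C8 and 2.56 Å for N4-Br2 at the transition state of the 4-methylphenyl member, lengths of 2.04 Å for C6-N4 and 1.69 Å for C6-C8 and 2.57 Å for N4-Br2 at the transition state of the 4-chlorophenyl member and lengths of 2.03 Å for C6-N4 and 1.69 Å for C6-C8 and 2.56 Å for N4-Br2 at the transition state of the 4-cyanophenyl member.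

B: Which of the three bonds has come furthest at that point? Start with the unsubstituted ring.

A: N4-Br2 is further along than C6-N4 at the transition state of the phenyl member, and N4-Br2 is further along than C6-C8 at the transition state of the phenyl member.

B: And with the saturated group on C6?

A: At the transition state of the tert-butyl member, N4-Br2 is further along than C6-N4, and N4-Br2 is further along than C6-C8 at the transition state of the tert-butyl member.

B: Then the 4-nitrophenyl member, to close the comparison.

A: At the transition state of the 4-nitrophenyl member, C6-N4 is less advanced than N4-Br2, and N4-Br2 is further along than C6-C8 at the transition state of the 4-nitrophenyl member.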